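Let us put the step on the board: `C[C:2](=[O:7])[SiH2:4]c1ccc(Cl)cc1>>C[C:2][O:7][SiH2:4]c1ccc(Cl)cc1`. On the left C2 carries a methyl group and sits between O7, to which it is double-bonded, and Si4. Si4 in turn carries two hydrogens and a benzene ring with a chlorine para to the silicon. On the right the same groups are all still there, but the connections differ: C2 holds only its methyl group and O7, and O7 now bridges C2 and Si4. So Si4-O7 forms, Si4-C2 breaks and C2-O7 drops to a single bond.

As drawn, from left to right, this step is a 1,2-shift of silicon from carbon to oxygen in an acylsilane.

What should we make of that from the structures alone? The forecaster reasoned that the divalent C2 on the right would lie high above the acylsilane, so the transition state should resemble the product and come late. The forecaster argued that oxophilic silicon would lean toward O7 early. It expected Si4-O7 to form ahead of the break in Si4-C2. It expected both changes to run through one transition state in a single stage, with no intermediate or shoulder on the way. The forecaster reasoned that the high-lying product would also show in the height of the barrier.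

With those expectations on the board, we turn to the calculation. What follows is electronic energy at B3LYP-D3(BJ)/def2-SVP in the gas phase wherever nothing else is named, with each barrier counted from the minimum at the reactant end of the path. The bond orders are of Wiberg's kind, in the IAO basis.

Our eye stays on the two contacts of Si4, to O7 and to C2: at 24% of the stretch of the path in which the bonds change the electronic energy at B3LYP-D3(BJ)/def2-SVP in the gas phase is 32.2 kcal/mol above the minimum at the reactant end of the path, with Si4-O7 at 1.98 Å (bond order 0.27), Si4-C2 at 1.93 Å (0.69).

Where does the transition state lie? The transition state lies at 56% of the stretch of the path in which the bonds change. The blind forecast that the transition state would be late holds: judged by how far the bond changes have come at the transition state, 64% on average (under 40% early, over 60% late), the transition state is late; the per cent of the stretch says where it lies on the way, which is another measure.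

Now the height of that saddle point. The climb comes out as a barrier in electronic energy above the minimum at the reactant end of the path at ωB97M-V/def2-TZVP//B3LYP-D3(BJ)/def2-SVP in the gas phase that comes to 27.1 kcal/mol. Beside it on the board we write a barrier in electronic energy above the minimum at the reactant end of the path at B3LYP-D3(BJ)/def2-SVP in the gas phase that comes to 34.8 kcal/mol. The blind forecast of 29.0 kcal/mol for the barrier in electronic energy above the minimum at the reactant end of the path at B3LYP-D3(BJ)/def2-SVP in the gas phase lies 5.8 kcal/mol under the calculated value.

Do Si4-O7 and Si4-C2 change together or one after the other? Si4-O7 reaches half of its change at 37% of the stretch of the path in which the bonds change. Si4-C2 reaches half of its change at 49% of that stretch. The blind forecast that Si4-O7 would change before Si4-C2 along the path has the numbers leaning its way: they put Si4-O7 ahead, though not by enough on every measure for a firm call.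

And the shape of the whole path? The forecast that the path would run in one stage does not hold: the path runs in two stages through a single transition state, with no minimum between them.

Then we go back to the two contacts of Si4: at 75% of the stretch of the path in which the bonds change the electronic energy at B3LYP-D3(BJ)/def2-SVP in the gas phase is 34.3 kcal/mol above the minimum at the reactant end of the path, with Si4-O7 at 1.77 Å (bond order 0.57), Si4-C2 at 2.24 Å (0.26).

For the step as a whole, the calculation finds a reaction energy of 32.7 kcal/mol in electronic energy between the minima at the two ends of the path at B3LYP-D3(BJ)/def2-SVP in the gas phase.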